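`C[N+:9](=[CH2:8])[N-:6]C(=O)C(F)(F)F.N#CC[C:2]#[CH:1]>>C[N:9]1[CH2:8][C:2](CC#N)=[CH:1][N:6]1C(=O)C(F)(F)F`

`COC(=O)[N-:6][N+:9](C)=[CH2:8].N#CC[C:2]#[CH:1]>>COC(=O)[N:6]1[N:9](C)[CH2:8][C:2](CC#N)=[CH:1]1`

The two reactions drawn here belong to one class: read from left to right, each is a 1,3-dipolar cycloaddition of an azomethine imine to an alkyne.

Same in both reactions: the alkyne partner. It is a terminal alkyne, with a hydrogen on C1 and a cyanomethyl group on C2, that is, a methylene bearing a cyano group. The core of the dipole is the same as well. C8 is a methylene end, doubly bonded to N9. N9 carries the positive formal charge and a methyl group. N6 is bonded to N9, carries the negative formal charge and is acylated, so a carbonyl carbon sits on it.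

The bond changes are also shared by the two members. C8-C2 forms and N6-C1 forms, and no bond breaks. C8-N9 drops to a single bond. C2-C1, a triple bond in the alkyne, is a double bond in the product.

One group differs, and it sits on the carbonyl carbon: a trifluoromethyl group in the trifluoromethyl member, a methoxy group, attached through its oxygen, in the methoxy member. That carbonyl carbon is bonded to N6, so the changed group stands two bonds from N6, on no reacting atom but on a neighbour of one.

Each product is a neutral five-membered ring of two adjacent nitrogens and three carbons. In it, N9 keeps its methyl group, C8 is a ring methylene, C2 carries the cyanomethyl group and N6 carries the acyl group: trifluoroacetyl in the trifluoromethyl member, methoxycarbonyl in the methoxy member.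

The two barriers have one kind of zero: the separated molecules; electronic energy and the gas phase hold for every barrier here; at 1.0 kcal/mol or less a gap counts as too close to call; both levels are asked on one set of geometries, optimised at B3LYP-D3(BJ)/def2-SVP. The trifluoromethyl member's barrier stands at 12.2 kcal/mol and the methoxy member's at 5.8 kcal/mol at M06-2X/def2-TZVP, a gap of 6.4 kcal/mol with the methoxy member as the lower. The trifluoromethyl member comes to a barrier of 11.5 kcal/mol at ωB97M-V/def2-TZVP, the methoxy member to one of 4.8 kcal/mol: the methoxy member has the lower one, by 6.7 kcal/mol. Between M06-2X/def2-TZVP and ωB97M-V/def2-TZVP the two barriers move by -0.7 kcal/mol (the trifluoromethyl member) and -1.0 kcal/mol (the methoxy member); with its sign, as the methoxy member's barrier less the trifluoromethyl member's, the gap reads -6.4 kcal/mol and then -6.7 kcal/mol: a move of 0.3 kcal/mol. Taking the counted pairs of the class together, 79 pairs of 92 reactions, a single barrier moves by a median of 0.9 kcal/mol, the gap of a pair by a median of 0.2 kcal/mol, signs left aside; eight of ten gaps keep within 0.3 kcal/mol; where the gap is called at M06-2X/def2-TZVP, in 59 pairs, the order holds at ωB97M-V/def2-TZVP in 59, turns in none and is too close to call in none; this pair is among those counted. As for a further pair of this class, the estimate of the gap at ωB97M-V/def2-TZVP is the gap at M06-2X/def2-TZVP, to within 0.3 kcal/mol in eight cases of ten; a single barrier is another matter: its median move, 0.9 kcal/mol, is at least twice the gap's, 0.2 kcal/mol; these numbers are on the change of level alone, not on how true either level is. This pair's gap moves by 0.3 kcal/mol, within the 0.3 kcal/mol that eight of ten keep; the pair's order holds: the methoxy member has the lower barrier at M06-2X/def2-TZVP and at ωB97M-V/def2-TZVP.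

How often such an estimate holds was counted on some computed cases of the class; for further cases it may hold less often.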